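`C[C@@H:6]([CH:7]=O)[NH:2][NH:4]N`

Bonds to account for. N4-C7 forms. C6-C7 breaks. N2-N4 breaks. That is one new bond and two bonds lost, and I read them off `C[C@@H:6]([CH:7]=O)[NH:2][NH:4]N`.

I walk the chain. C6 carries a methyl group, the formyl carbon C7 and the nitrogen N2. N2 is bonded to N4, and N4 carries a terminal amino group. So C7, C6, N2 and N4 lie in a row, and the new bond joins the two ends of that row. The formyl group leaves C6 and lands on N4. The middle of the row is then cut loose on both sides. C6-N2 rises to a double bond. What is left of that middle is the imine `[H]/[N:2]=[CH:6]/C`. The formyl group with its two nitrogens is `N[NH:4][CH:7]=O`.

At the saddle point the reacting atoms form a ring of four atoms: N4, C7, C6 and N2. I commit to that: one step, two fragments out.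

The saddle point and the minima on both sides of it were optimised at B3LYP-D3(BJ)/def2-SVP. Every other level is a single point on those geometries.

Now the questions. How high is the climb? How does the number differ when the level changes? I need a convention before any energy: barriers are counted from the minimum at the reactant end of the path; unless something else is named they are given in electronic energy, in the gas phase, at B3LYP-D3(BJ)/def2-SVP.

Shifts come before the barriers. I take the level with the same basis set to begin with. There, in electronic energy in the gas phase, the change from B3LYP-D3(BJ)/def2-SVP to B3LYP/def2-SVP//B3LYP-D3(BJ)/def2-SVP moves the barrier, counted from the minimum at the reactant end of the path, by 0.5 kcal/mol, which counts as about the same.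

Next the level with the other basis set. Here, in electronic energy in the gas phase, the change from B3LYP-D3(BJ)/def2-SVP to ωB97M-V/def2-TZVP//B3LYP-D3(BJ)/def2-SVP raises the barrier, counted from the minimum at the reactant end of the path, by 7.7 kcal/mol.

Now the barriers themselves, in the same order of levels. The calculation finds that on the geometries optimised at B3LYP-D3(BJ)/def2-SVP, the saddle point's and those of the minima on both sides, the barrier in electronic energy above the minimum at the reactant end of the path in the gas phase comes to 53.4 kcal/mol at B3LYP-D3(BJ)/def2-SVP, 54.0 kcal/mol at B3LYP/def2-SVP and 61.1 kcal/mol at ωB97M-V/def2-TZVP.

One question is left. Where do the two fragments end up against the starting molecule? At the geometry's own level I get a reaction energy in electronic energy between the minima at the two ends of the path at B3LYP-D3(BJ)/def2-SVP in the gas phase that comes to -26.6 kcal/mol. The second level yields a reaction energy in electronic energy between the minima at the two ends of the path at B3LYP/def2-SVP//B3LYP-D3(BJ)/def2-SVP in the gas phase that comes to -27.2 kcal/mol. The third level has a reaction energy in electronic energy between the minima at the two ends of the path at ωB97M-V/def2-TZVP//B3LYP-D3(BJ)/def2-SVP in the gas phase that comes to -24.2 kcal/mol.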